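`C/[CH:9]=[NH+:1]\[CH-:7]N.C[CH2:4]C`

Notes to self on the bonds to be made and broken. C7-C4 forms and C9-H4 forms, while C4-H4 breaks. The whole thing in labelled form is `C/[CH:9]=[NH+:1]\[CH-:7]N.C[CH2:4]C>>C[CH2:9][NH:1][CH:7](N)[CH:4](C)C`.

Reading the structures: `C/[CH:9]=[NH+:1]\[CH-:7]N` has a formal positive charge on N1 and a formal negative charge on C7. C7 carries an amino group, C9 carries a methyl group, and N1 stands between the two carbons. The other molecule is `C[CH2:4]C`, plain propane, and the atoms that matter are its middle carbon C4 and the hydrogen H4 on it. In the product `C[CH2:9][NH:1][CH:7](N)[CH:4](C)C` the isopropyl group hangs on C7, H4 has ended up on C9, and both formal charges are gone. C9-N1 is drawn double in the reactant and drops to a single bond in the product.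

At the saddle point the reacting atoms form a ring of five atoms: C7, N1, C9, H4 and C4. The geometries of the saddle point and of the minima on both sides come from one optimisation, and all other levels are single points on them.

Convention for everything below: the level is B3LYP-D3(BJ)/def2-SVP in the gas phase and the energies are given in electronic energy, unless something else is named; a barrier is counted from the separated molecules.

How high is the climb at the geometry's own level? In the calculation it comes out as a 27.9 kcal/mol barrier in electronic energy above the separated molecules at B3LYP-D3(BJ)/def2-SVP in the gas phase.

What does the same functional and basis set give once the dispersion term is left out? The answer is a 35.1 kcal/mol barrier in electronic energy above the separated molecules at B3LYP/def2-SVP//B3LYP-D3(BJ)/def2-SVP in the gas phase. Worth noting for later: at B3LYP-D3(BJ)/def2-SVP, in electronic energy, the D3(BJ) dispersion term lowers the barrier, counted from the separated molecules, by 7.1 kcal/mol.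

What do the two single points with the triple-zeta basis set say? Next in the list is a 32.4 kcal/mol barrier in electronic energy above the separated molecules at M06-2X/def2-TZVP//B3LYP-D3(BJ)/def2-SVP in the gas phase. As for the shift, in electronic energy in the gas phase, the change from B3LYP-D3(BJ)/def2-SVP to M06-2X/def2-TZVP//B3LYP-D3(BJ)/def2-SVP raises the barrier, counted from the separated molecules, by 4.4 kcal/mol.

The remaining single point yields a 31.1 kcal/mol barrier in electronic energy above the separated molecules at ωB97M-V/def2-TZVP//B3LYP-D3(BJ)/def2-SVP in the gas phase. Against the geometry's own level, in electronic energy in the gas phase, the change from B3LYP-D3(BJ)/def2-SVP to ωB97M-V/def2-TZVP//B3LYP-D3(BJ)/def2-SVP raises the barrier, counted from the separated molecules, by 3.1 kcal/mol.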